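`[CH:3]#[N+:2][CH2-:9].C[C:1](C)=[CH:8][N+](=O)[O-]`

On the alkene, C1 carries two methyl groups, and C8 carries the nitro group and one hydrogen. In the other partner, N2 stands between C3, which bears one hydrogen, and the methylene end C9, with a formal positive charge on N2 and a formal negative charge on C9. The reaction as drawn is `[CH:3]#[N+:2][CH2-:9].C[C:1](C)=[CH:8][N+](=O)[O-]>>C[C:1]1(C)[CH:3]=[N:2][CH2:9][C@H:8]1[N+](=O)[O-]`. As drawn, from left to right, this step is a 1,3-dipolar cycloaddition of a nitrile ylide to an alkene. The bonds C3-C1 and C9-C8 form, N2-C3 drops from a triple to a double bond, and C1-C8 drops to a single bond. The product is a five-membered ring with the methyl groups and the nitro group on neighbouring carbons.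

The forecaster reasoned that the ylide was a high-lying, electron-rich dipole and that the nitro group pulled down the empty orbital of the alkene. From these structures one would expect a small frontier-orbital gap and a low barrier. The two methyl groups on C1 should raise that barrier somewhat, and the nitro group would have to rotate partly out of conjugation. Bare electronic energies from separated molecules were expected to give a small value. The forecaster judged the ylide a high-energy species. It reasoned that trading the alkene pi bond and a pi component of the dipole for two carbon-carbon single bonds would release a great deal of energy. Lost conjugation of the nitro group should trim that release a little.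

The level is ωB97M-V/def2-TZVP//B3LYP-D3(BJ)/def2-SVP in the gas phase, the energies are given in electronic energy and a barrier is counted from the separated molecules, unless something else is named. The saddle point of the calculation stands at a barrier that comes to 3.3 kcal/mol above the separated molecules, in electronic energy at ωB97M-V/def2-TZVP//B3LYP-D3(BJ)/def2-SVP in the gas phase. On the height of this saddle point, the blind forecast of 7.0 kcal/mol for the barrier in electronic energy above the separated molecules at ωB97M-V/def2-TZVP//B3LYP-D3(BJ)/def2-SVP in the gas phase was 3.7 kcal/mol too high.

The first correction brings a barrier that comes to 4.7 kcal/mol above the separated molecules, in electronic energy with zero-point energy at ωB97M-V/def2-TZVP//B3LYP-D3(BJ)/def2-SVP in the gas phase. Next comes a barrier that comes to 4.1 kcal/mol above the separated molecules, in enthalpy at ωB97M-V/def2-TZVP//B3LYP-D3(BJ)/def2-SVP in the gas phase. The step to free energy gives a barrier that comes to 16.9 kcal/mol above the separated molecules, in free energy (harmonic, 1 atm) at ωB97M-V/def2-TZVP//B3LYP-D3(BJ)/def2-SVP in the gas phase. The treatment of low modes after Grimme places the entropy of each vibration between that of a harmonic oscillator and that of a free rotor, closer to the rotor the softer the vibration, while zero-point energy and enthalpy stay harmonic. This treatment yields a barrier that comes to 17.1 kcal/mol above the separated molecules, in free energy (low modes after Grimme, 1 atm) at ωB97M-V/def2-TZVP//B3LYP-D3(BJ)/def2-SVP in the gas phase. The other standard state brings a barrier that comes to 15.0 kcal/mol above the separated molecules, in free energy (harmonic, 1 M) at ωB97M-V/def2-TZVP//B3LYP-D3(BJ)/def2-SVP in the gas phase. Its counterpart with Grimme's low modes is a barrier that comes to 15.2 kcal/mol above the separated molecules, in free energy (low modes after Grimme, 1 M) at ωB97M-V/def2-TZVP//B3LYP-D3(BJ)/def2-SVP in the gas phase.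

The step ends in a reaction energy that comes to -69.9 kcal/mol between the minima at the two ends of the path, in electronic energy at ωB97M-V/def2-TZVP//B3LYP-D3(BJ)/def2-SVP in the gas phase. The geometry method alone yields a reaction energy that comes to -61.3 kcal/mol between the minima at the two ends of the path, in electronic energy at B3LYP-D3(BJ)/def2-SVP in the gas phase. The calculation also has a reaction energy that comes to -75.7 kcal/mol between the separate, relaxed molecules of the two sides, in electronic energy at ωB97M-V/def2-TZVP//B3LYP-D3(BJ)/def2-SVP in the gas phase. The blind forecast of -58.0 kcal/mol for the reaction energy in electronic energy between the separate, relaxed molecules of the two sides at ωB97M-V/def2-TZVP//B3LYP-D3(BJ)/def2-SVP in the gas phase was 17.7 kcal/mol too high.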